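`C[C@:1]1(F)[CH:7]=[CH:9][C:4]1=O`

The bonds at stake are C4-C1, C4-C9, C7-C1 and C9-C7, and the drawn reaction holds all four: `C[C@:1]1(F)[CH:7]=[CH:9][C:4]1=O>>C/[C:1](F)=[CH:7]\[CH:9]=[C:4]=O`. The step drawn here, read from left to right, is an electrocyclic ring opening of a cyclobutenone to a vinylketene.

The reactant is a four-membered cyclic ketone with one carbon-carbon double bond in its ring. The product is an open-chain molecule with no ring. C4-C1 breaks, and it is the one bond drawn as lost outright. C4-C9 rises to a double bond. C7-C1 rises to a double bond as well, while C9-C7 drops to a single bond. C1 bears a fluorine and a methyl group; in the reactant it is a stereocentre, and in the product it is a doubly bonded carbon, with the methyl group drawn cis to C9 across C7-C1. C4 bears the oxygen: a ring carbonyl carbon in the reactant, it is the central carbon of the ketene unit in the product, doubly bonded to both C9 and that oxygen.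

The level is B3LYP-D3(BJ)/def2-SVP in the gas phase, for geometries and harmonic frequencies too; the class is one in which one molecule becomes another; both reaction energies are taken between the reactant and the product, each at its lowest located minimum, the reactant side's energy being taken off the product side's; each species counts as an ideal gas at 1 atm, 298.15 K. The correction of this step is -2.0 kcal/mol: its reaction energy is -7.6 kcal/mol in electronic energy and -9.6 kcal/mol in free energy. The number of molecules stays the same, so translation and nearly all rotation carry over: the entropy term alone comes to -1.7 kcal/mol; zero-point energy and thermal enthalpy make up the other -0.3 kcal/mol of the correction. Taking every class together, over 14,077 computed steps in which one molecule becomes another, none larger than 26 non-hydrogen atoms, the corrections centre on a median of 0.0 kcal/mol, with four in five between -1.7 kcal/mol and +2.8 kcal/mol; without a class to go by, the estimate is the electronic reaction energy itself, give or take 2.8 kcal/mol. In this one class 919 steps are counted: median correction -1.8 kcal/mol, four fifths of them between -2.7 kcal/mol and -0.9 kcal/mol; the step told here stands inside that range. On a further step of the class the estimate of the reaction energy in free energy is its electronic reaction energy less 1.8 kcal/mol, give or take 0.9 kcal/mol, that range's farthest reach from its median; what the margin covers is the correction's spread, not the error of a reaction energy. Worked on this step, the rule by the count of molecules keeps -7.6 kcal/mol; computed: -9.6 kcal/mol; 2.0 kcal/mol apart, inside the count's margin of 2.8 kcal/mol. With the class's median instead, -7.6 kcal/mol less 1.8 kcal/mol makes -9.4 kcal/mol, 0.2 kcal/mol away from the computed -9.6 kcal/mol, inside the class's margin of 0.9 kcal/mol; the nearer estimate is the class's.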